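I start at the reactant end, with every bond still as drawn. One partner is `C=C[C:2]#[N+:1][O-:4]`. It has a vinyl group on C2, then C2 triply bonded to N1, and N1 carries O4. N1 has the formal positive charge and O4 the negative one. The other partner is `CC[C:9]#[C:3]C(=O)OC`. It is an alkyne. C9 bears the ethyl group and C3 bears the methyl ester group.

Now the product, `C=C[c:2]1[n:1][o:4][c:3](C(=O)OC)[c:9]1CC`. I read the ring atom by atom: C2, N1, O4, C3, C9, and back to C2. That is a five-membered ring as drawn. The vinyl group is still on C2, the ester still on C3, the ethyl group still on C9.

I list what must happen. C2-C9 forms. O4-C3 forms. Those are the two new bonds, one between two carbons and one between oxygen and carbon. The triple bonds of the two partners are no longer triple in the drawn ring. Nothing breaks outright.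

The whole change written out is `C=C[C:2]#[N+:1][O-:4].CC[C:9]#[C:3]C(=O)OC>>C=C[c:2]1[n:1][o:4][c:3](C(=O)OC)[c:9]1CC`.

My questions come next. Where on the path does the transition state lie? How high is it? Do the two new bonds change one after the other, and if so in which sequence? How long are they at the top, and how long at the end?

I need conventions for what comes next. For the energies, the level is B3LYP-D3(BJ)/def2-SVP in the gas phase and the energies are given in electronic energy, unless something else is named; a barrier is counted from the complex of the two partners. For the bonding, the bond orders are of Wiberg's kind, in the IAO basis and the charges are IAO charges.

I walk along the path toward the top. The reacting atoms form a ring of five atoms at the saddle point. What I want to see there is the distance across each of the two open gaps, and the energy. In the calculation, 25% into the stretch of the path in which the bonds change, the electronic energy at B3LYP-D3(BJ)/def2-SVP in the gas phase stands at 19.3 kcal/mol above the complex of the two partners; C2-C9 is 2.19 Å long (bond order 0.29), O4-C3 is 2.37 Å long (0.17). As for the location of the saddle point, the transition state comes at 25% of the stretch of the path in which the bonds change.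

That settles the height on the path itself. The climb comes out as a 19.3 kcal/mol barrier in electronic energy above the complex of the two partners at B3LYP-D3(BJ)/def2-SVP in the gas phase. With single-point energies on the same geometry, the computed value is a 21.1 kcal/mol barrier in electronic energy above the complex of the two partners at ωB97M-V/def2-TZVP//B3LYP-D3(BJ)/def2-SVP in the gas phase.

Next question: the sequence of the two new bonds. I have two gaps closing in one ring. On the sequence, along the path C2-C9 changes before O4-C3. I can pin each bond to a place. For the carbon-carbon bond, C2-C9 is half changed at 44% of the stretch of the path in which the bonds change. For the oxygen-carbon bond, O4-C3 is half changed at 59% of that stretch.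

Does the path pause anywhere between the two? Along the path the bonds change in one stage.

I move on to the product end. What to look at now is the closed ring: the two new bonds at their final lengths, and where the energy stands relative to the start. At that end of the path, 99% into the stretch of the path in which the bonds change, the electronic energy at B3LYP-D3(BJ)/def2-SVP in the gas phase stands at 48.9 kcal/mol below the complex of the two partners; C2-C9 is 1.49 Å long (bond order 1.15), O4-C3 is 1.44 Å long (1.04).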